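`CC[C:9]1=[CH:2][CH:5]=[CH:8]C1.O=C[C:6](F)=[CH2:1]`

Notes to self, one cycloaddition step. On seeing the structures, the forecaster thought of the ring carbons C9, C2, C5 and C8 as a diene that would add across the C6-C1 double bond of the other molecule. The drawn reaction is `CC[C:9]1=[CH:2][CH:5]=[CH:8]C1.O=C[C:6](F)=[CH2:1]>>CC[C@:9]12C[C@H:8]([CH:5]=[CH:2]1)[CH2:1][C@@:6]2(F)C=O`. To fix the names: partner A is `CC[C:9]1=[CH:2][CH:5]=[CH:8]C1`, which bears C2, C5, C8 and C9, and partner B is `[CH2:1]=[C:6](F)C=O`, which bears C1 and C6. As drawn, two new bonds appear, C9-C6 forms and C8-C1 forms. C2-C5 rises to a double bond, while C9-C2, C5-C8 and C6-C1 each end up single in the product. The reacting atoms make a ring of six atoms at the saddle point, and the path studied is the exo one, with the aldehyde carbonyl group s-cis to the C6-C1 double bond.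

What the groups look like, read off the drawing: C9 carries the ethyl group, C6 carries the fluorine and the aldehyde group, C8 bears only a hydrogen besides its ring neighbours, and C1 is a terminal methylene.

The forecaster reasoned that C9 and C6 would each become quaternary in the product. It reasoned that this contact should therefore stay wide open at the saddle point. The forecaster thought that C8 and C1 could approach each other closely, so that C8-C1 would be the tighter contact of the two. It reasoned that the aldehyde group would make C1 the end that reacts with the diene more readily. The ethyl group was expected to help the rate a little, and the fluorine was expected to change things only mildly. The forecaster judged that the exo, s-cis arrangement would be a rather costly route, and it guessed its barrier accordingly. With both new bonds expected to be long still, the forecaster concluded that the saddle point would lie early on the path.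

Now the calculation, geometry to begin with. For the contact between the two substituted carbons, the optimised saddle point has a C9-C6 distance of 2.72 Å at the transition state. On that distance, the forecast of 2.50 Å for C9-C6 came out 0.22 Å too short. The other contact comes out as a C8-C1 distance of 1.99 Å. The forecast of 2.15 Å for C8-C1 came out 0.16 Å too long. For reference, the finished bonds show a C9-C6 distance of 1.59 Å at the product end of the path and a C8-C1 distance of 1.56 Å.

How far have the bonds come? A convention is needed here: bond orders are Wiberg bond orders in the IAO basis and charges are IAO charges, at B3LYP-D3(BJ)/def2-SVP. In these terms, C9-C6 stands at 17% of its change in bond order at the transition state, and C8-C1 stands at 50% of its change in bond order. Averaging is done for me: on average the two forming bonds stand at 33% of their change in bond order. Where that puts the saddle point on the path: the blind forecast that the transition state would be early holds: the transition state is early. Charge also moves between the two molecules, since partner A has given up 0.20 e of charge at the transition state.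

Then the energies. Convention: energies are given in electronic energy at ωB97X-D/def2-SVP//B3LYP-D3(BJ)/def2-SVP in the gas phase, unless something else is named, and a barrier is counted from the separated molecules. A decomposition exists at the geometry level, where the 12.7 kcal/mol of electronic energy to distort partner A, the 10.0 kcal/mol of electronic energy to distort partner B and the electronic interaction energy of -19.6 kcal/mol between them add up to the barrier of 3.1 kcal/mol in electronic energy above the separated molecules at B3LYP-D3(BJ)/def2-SVP in the gas phase. The overall step has a reaction energy of -35.6 kcal/mol in electronic energy between the separate, relaxed molecules of the two sides at ωB97X-D/def2-SVP//B3LYP-D3(BJ)/def2-SVP in the gas phase. For the height of the saddle point, the calculation gives a 7.9 kcal/mol barrier in electronic energy above the separated molecules at ωB97X-D/def2-SVP//B3LYP-D3(BJ)/def2-SVP in the gas phase. As for the barrier, the blind forecast of 16.5 kcal/mol for the barrier in electronic energy above the separated molecules at ωB97X-D/def2-SVP//B3LYP-D3(BJ)/def2-SVP in the gas phase came out 8.6 kcal/mol too high.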